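How high is the barrier of this step, and which number should I quote?

Look at the drawn structures: `[N:9]1(CCC[C@H]1c1nc(C(=O)NCc2ccc(cc2)F)c(c(O)n1)O)C.[CH3:5][Cl:2]>>C1C[N+:9](C)([C@H](c2nc(c(O)c(O)n2)C(=O)NCc2ccc(F)cc2)C1)[CH3:5].[Cl-:2]`. The substrate holds a saturated five-membered ring with one nitrogen. N9 is that nitrogen. It carries a methyl group, and one of its ring neighbours bears a second ring, which has two ring nitrogens, two hydroxy groups and an amide side chain. In the chloromethane, C5 carries three hydrogens and Cl2.

As drawn, the step is a displacement of halide from an alkyl halide by a tertiary amine.

N9-C5 forms and C5-Cl2 breaks. In the product, N9 has a formal positive charge and Cl2 is a chloride ion.

One saddle point lies between these two sides, so your question divides in two. What kind of energy is quoted? From which zero is it counted?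

Here is the convention for what comes next: the zero is the separated molecules, with gas-phase electronic energy, unless noted. The origin of the energies and geometries is OrbMol v2, which is a neural network potential. The saddle point of this step has a barrier that comes to 16.5 kcal/mol in electronic energy above the separate molecules. A single initial conformer stands behind the barrier.

Now take the kind of energy. The treatment of low modes after Grimme gives each vibration an entropy between that of a harmonic oscillator and that of a free rotor, closer to the rotor the softer the vibration, while zero-point energy and enthalpy stay harmonic. The barrier counted from the separate molecules goes up by 13.9 kcal/mol once free energy (low modes treated after Grimme, 1 atm and 298 K) takes the place of electronic energy. The same saddle point then has a barrier that comes to 30.4 kcal/mol in free energy above the separated molecules.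

Now take the zero. Two partners can be counted as separated molecules, or as the pair that they form at a minimum of their own. How far apart do those two zeros lie? Counting from the partners' complex instead of the separated molecules puts 6.7 kcal/mol on the electronic barrier. The saddle point accordingly has a barrier that comes to 23.2 kcal/mol in electronic energy above the partners' complex. Its free-energy counterpart is a barrier that comes to 25.5 kcal/mol in free energy above the two partners' complex. The potential imitates ωB97M-V in def2-TZVPD.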